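A: On seeing `[H]/N=[C:2](\C=C)[N+:1]#[C-:9]` beside `[H]/N=[C:2](\C=C)[C:9]#[N:1]`, the forecaster thought of a shift of one carbon from one end of a two-atom unit to the other. C2 carries an imine nitrogen and a vinyl group. In the reactant C2 is bonded to N1, in the product to C9.

B: What has to change, as drawn?

A: C2-N1 breaks and C2-C9 forms. N1 and C9 are joined on both sides of the arrow. The three reacting atoms form a ring of three atoms at the transition state.

B: How did the forecaster get from there to a barrier?

A: The forecaster reasoned that the cost would come from the bridged arrangement and from how well C2 could keep partial bonds to both ends at once. It reasoned that a saturated migrating carbon would pay dearly. The forecaster argued that an unsaturated carbon with a neighbouring pi system could spread out the charge that would build on it. The forecaster concluded that the barrier should lie somewhat under that of the saturated case, yet it expected it to stay high.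

B: And the geometry?

A: The forecaster pictured C2 roughly equidistant from N1 and C9. It expected the breaking bond to be stretched from a short single bond. The forecaster thought that the bridging position would sit slightly closer to the nitrogen, so the forming bond should be a little longer than the breaking one.

B: That leaves the position of the saddle point on the path.

A: The forecaster judged the two partial bonds to be nearly balanced, and it assumed that the unit of N1 and C9 would hardly be altered. The forecaster concluded that the transition state should be central.

B: Then to the optimised structures. Where does the breaking bond start?

A: The reactant minimum has a C2-N1 distance of 1.40 Å at the reactant end of the path. At the saddle point the calculation finds a C2-N1 distance of 1.80 Å at the transition state. On that bond, the forecast of 1.80 Å for C2-N1 was exactly right, which counts as a hit.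

B: And the other side of the triangle?

A: There the saddle point shows a C2-C9 distance of 1.74 Å, and the bond ends as a C2-C9 distance of 1.46 Å at the product end of the path. The blind forecast of 1.85 Å for C2-C9 at the transition state was 0.11 Å too long, which counts as a hit. But the guess that C2 would sit closer to the nitrogen did not hold: the forming bond is a little shorter than the breaking one.

B: Lengths are one measure. What do the bond orders say, and how are they defined?

A: For the definition, charges are IAO charges and bond orders are Wiberg bond orders in the IAO basis, at B3LYP-D3(BJ)/def2-SVP. The two partial bonds to C2 come out as a bond order of 0.54 for C2-C9 at the transition state and a bond order of 0.42 for C2-N1. The link between the two termini has a bond order of 2.42 for C9-N1.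

B: How far along is each bond in those terms?

A: C2-C9 has made 51% of its change in bond order, and C2-N1 has made 59% of its change in bond order. As a mean, the two forming and breaking bonds have made 55% of their change in bond order on average.

B: Is there any intermediate stop along the way?

A: As for the shape of the path, the path runs in one stage. Regarding the place of the saddle point, the blind forecast that the transition state would be central holds: the transition state is central.

B: Do the charges move between reactant and saddle point?

A: On the migrating carbon the analysis puts 0.25 e on C2 at the reactant end of the path and 0.27 e on C2 at the transition state. The nitrogen carries -0.11 e on N1 at the reactant end of the path and -0.19 e on N1 at the transition state. For the terminal carbon the values are -0.04 e on C9 at the reactant end of the path and -0.05 e on C9 at the transition state.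

B: Now the energies. Under what convention?

A: The convention is this: unless something else is named, an energy here is an electronic energy at ωB97M-V/def2-TZVP on geometries from B3LYP-D3(BJ)/def2-SVP in the gas phase, and a barrier is counted from the minimum at the reactant end of the path. Across the whole step the computed change is a reaction energy of -15.0 kcal/mol in electronic energy between the minima at the two ends of the path at ωB97M-V/def2-TZVP//B3LYP-D3(BJ)/def2-SVP in the gas phase.

B: How high is the climb, and how does it depend on the functional?

A: On fixed geometries there is a barrier in electronic energy above the minimum at the reactant end of the path at B3LYP-D3(BJ)/def2-SVP in the gas phase that comes to 41.4 kcal/mol. A second functional yields a barrier in electronic energy above the minimum at the reactant end of the path at M06-2X/def2-TZVP//B3LYP-D3(BJ)/def2-SVP in the gas phase that comes to 36.9 kcal/mol. The third value is a barrier in electronic energy above the minimum at the reactant end of the path at ωB97M-V/def2-TZVP//B3LYP-D3(BJ)/def2-SVP in the gas phase that comes to 36.2 kcal/mol.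

B: And against that value?

A: The blind forecast of 37.0 kcal/mol for the barrier in electronic energy above the minimum at the reactant end of the path at ωB97M-V/def2-TZVP//B3LYP-D3(BJ)/def2-SVP in the gas phase was 0.8 kcal/mol too high, which counts as a hit.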